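As drawn, the diene `[CH2:6]=[CH:3][CH:1]=[CH2:4]` carries only hydrogen on its four carbons, with the methylene ends C4 and C6 flanking C1 and C3. In the partner `[CH2:7]=[C:2](C)C=O`, C2 bears a methyl group and a formyl group, and C7 is an unsubstituted methylene end. C4-C2 and C6-C7 form, C3-C1 rises to a double bond, C1-C4, C3-C6 and C2-C7 drop to single bonds, and the result is the cyclohexene `C[C@@:2]1(C=O)[CH2:4][CH:1]=[CH:3][CH2:6][CH2:7]1`, in which C2 has four carbon neighbours. The saddle point treated is the exo one, with the formyl group s-cis to the C2-C7 double bond and with a ring of six reacting atoms.

The forecaster reasoned that the formyl group, conjugated with the alkene, should bring the frontier orbitals of the two partners closer and ease the climb. It thought that the methyl group on C2 would work against this and add some cost. For the reaction energy, the forecaster argued that trading two pi bonds for two sigma bonds should release much energy, and that the lost conjugation and the new quaternary centre would take some of it back.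

To fix the convention, what follows is electronic energy at ωB97M-V/def2-TZVP on geometries from B3LYP-D3(BJ)/def2-SVP in the gas phase wherever nothing else is named, with each barrier counted from the separated molecules. For this approach the calculation finds a 20.2 kcal/mol barrier in electronic energy above the separated molecules at ωB97M-V/def2-TZVP//B3LYP-D3(BJ)/def2-SVP in the gas phase. The blind forecast of 22.0 kcal/mol for the barrier in electronic energy above the separated molecules at ωB97M-V/def2-TZVP//B3LYP-D3(BJ)/def2-SVP in the gas phase came out 1.8 kcal/mol too high, which counts as a hit. Regarding the energy of the product side, the blind forecast of -40.0 kcal/mol for the reaction energy in electronic energy between the separate, relaxed molecules of the two sides at ωB97M-V/def2-TZVP//B3LYP-D3(BJ)/def2-SVP in the gas phase came out 3.1 kcal/mol too high.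

The same saddle point can be quoted in other kinds of energy. With vibrations in their ground state included, the result is a 22.2 kcal/mol barrier in electronic energy with zero-point energy above the separated molecules at ωB97M-V/def2-TZVP//B3LYP-D3(BJ)/def2-SVP in the gas phase. The enthalpy of activation is the difference in enthalpy between the transition state and the chosen starting point, thermal contributions included. Its value here is a 21.2 kcal/mol barrier in enthalpy above the separated molecules at ωB97M-V/def2-TZVP//B3LYP-D3(BJ)/def2-SVP in the gas phase. The free energy follows as a 34.7 kcal/mol barrier in free energy (harmonic, 1 atm) above the separated molecules at ωB97M-V/def2-TZVP//B3LYP-D3(BJ)/def2-SVP in the gas phase. Treating the low modes differently yields a 35.1 kcal/mol barrier in free energy (low modes after Grimme, 1 atm) above the separated molecules at ωB97M-V/def2-TZVP//B3LYP-D3(BJ)/def2-SVP in the gas phase, and changing the standard state as well yields a 33.2 kcal/mol barrier in free energy (low modes after Grimme, 1 M) above the separated molecules at ωB97M-V/def2-TZVP//B3LYP-D3(BJ)/def2-SVP in the gas phase.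

The remaining choice is the starting point of the count. Referred to the associated pair, the computed value is an 18.4 kcal/mol barrier in electronic energy above the complex of the two partners at ωB97M-V/def2-TZVP//B3LYP-D3(BJ)/def2-SVP in the gas phase.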